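Let us write the step on the board: `C1[C@H]2[N:8](C[C@H]3c4c(CCc5cccc2c35)cccc4)CC[C@@H]1C(C)(C)C.C[CH2:4][Br:2]>>CC(C)(C)[C@H]1CC[N@@+:8]2([CH2:4]C)C[C@H]3c4ccccc4CCc4cccc(c43)[C@H]2C1.[Br-:2]`.

Faced with these two reactants, the forecaster reasoned that two neutral molecules would have to reach a strongly charge-separated arrangement with nothing around them to stabilise the developing ion pair. It reasoned that this lack of stabilisation should weigh on the barrier. The forecaster judged N8 to be a fully substituted centre flanked by a branched ring-junction carbon. It thought the tert-butyl group too remote to interfere directly. The methyl group on C4 should also hinder the approach and rub against the ring hydrogens. The forecaster expected these contacts to add to the barrier of a simple small trialkylamine, and it expected the large polarisable framework to give some offset. The forecaster reasoned that the loss of translational and rotational freedom on joining two molecules at standard pressure should be added to the electronic barrier. For the geometry, the forecaster expected the carbon-bromine bond to be substantially stretched, since bromide would need considerable charge before the nitrogen could bind. The forming N8-C4 bond should be fairly advanced, and the forecaster thought the surroundings of N8 would keep it somewhat long.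

We leave that reasoning on the left of the board and read the drawing plainly. N8 is bonded to three carbons in the substrate and to four in the product, where it bears a positive formal charge. N8-C4 forms and C4-Br2 breaks. The step is a displacement of halide from an alkyl halide by a tertiary amine.

The origin of both geometries and energies is a neural network potential, OrbMol v2. For the height of the climb, values are gas-phase free energy (298 K, 1 atm, Grimme's treatment of low modes), counted from the isolated molecules, save where noted. The computation returns a 38.3 kcal/mol barrier for this step. The blind forecast of 34.0 kcal/mol for the barrier lay 4.3 kcal/mol too low. The path was followed from a single starting conformer.

Now we look at the transition state itself. How are the three reacting atoms arranged there? The optimised structure has an angle N8-C4-Br2 of 155° at the saddle. Charges and Wiberg bond orders stem from GFN2-xTB. On how far each bond has changed, we read N8-C4 with a bond order of 0.36 at the saddle point and C4-Br2 with a bond order of 0.49.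

Now the distances, with the breaking bond taken up here. The bromoethane has a C4-Br2 length of 1.96 Å at the path's reactant end, and the saddle point has a C4-Br2 length of 2.59 Å at the saddle. The forecast of 2.60 Å for C4-Br2 came out 0.01 Å too long.

The new bond comes next. The product has N8-C4 at 1.53 Å at the path's product end, and the saddle point has an N8-C4 length of 2.01 Å at the saddle. The guess of 2.08 Å for N8-C4 turned out 0.07 Å too long. The potential aims to copy ωB97M-V in def2-TZVPD.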